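`C[B:8](C)[O:2][C:4](c1cccc(F)c1)=[CH2:5].[CH2:7]=[O:6]`

The bonds to make are C5-C7 and B8-O6, the bond to break is O2-B8, and the drawn reaction carries these atom labels: `C[B:8](C)[O:2][C:4](c1cccc(F)c1)=[CH2:5].[CH2:7]=[O:6]>>C[B:8](C)[O:6][CH2:7][CH2:5][C:4](c1cccc(F)c1)=[O:2]`.

As drawn, from left to right, this step is an aldol addition of a boron enolate to an aldehyde over a ring of six in which boron passes from the enolate's oxygen to the aldehyde's.

The left side holds two molecules. One is `[CH2:5]=[C:4]([O:2][B:8](C)C)c1cccc(F)c1`, the enol form of an aryl methyl ketone, with a dimethylboryl group on the enol oxygen. In this molecule O2 links B8 to C4, and C4 is double-bonded to C5, a methylene end. The aryl group on C4 is a phenyl ring with a fluorine meta to C4. The two methyl groups of the boryl group sit on B8. The other molecule is `[CH2:7]=[O:6]`, formaldehyde, in which C7 is double-bonded to O6. C7 carries two hydrogens and no carbon substituent, and C5 likewise carries two hydrogens.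

The right side holds one molecule, `C[B:8](C)[O:6][CH2:7][CH2:5][C:4](=[O:2])c1cccc(F)c1`. It is an aryl ketone whose carbonyl carbon C4 bears a two-carbon chain, C5 and then C7, and the chain ends at O6, which carries the dimethylboryl group. C5-C7 is a new carbon-carbon bond, joining the methylene end of the enolate to the aldehyde carbon. B8-O6 puts boron on the former aldehyde oxygen. C4-O2 rises to a double bond, the carbonyl of the product. C5-C4 drops to a single bond. O6-C7 drops to a single bond as well.

For both reaction energies the reactant side's energy is taken off the product side's: a difference between the separate, relaxed molecules of the two sides; the level is B3LYP-D3(BJ)/def2-SVP in the gas phase, for geometries and harmonic frequencies too; in this class two molecules become one; 298.15 K, every species an ideal gas at 1 atm; the entropy term means minus the temperature times the entropy of the product side less that of the reactant side, so lost entropy shows as a plus.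

The correction of this step is +16.4 kcal/mol: its reaction energy is -36.7 kcal/mol in electronic energy and -20.3 kcal/mol in free energy.

Two molecules end as one, so free motion has turned into vibration: the entropy term alone comes to +12.6 kcal/mol; the remaining +3.8 kcal/mol of the correction comes from zero-point energy and thermal enthalpy.

Class aside, over 30,148 computed steps in which two molecules become one, none larger than 28 non-hydrogen atoms, the middle one of the corrections is +18.1 kcal/mol; four in five stay between +16.0 kcal/mol and +19.8 kcal/mol; where no class is known, the rule by the count of molecules serves: add 18.1 kcal/mol to the electronic reaction energy and keep a margin of 2.1 kcal/mol. That count is mostly of cycloadditions, though, and a whole class of any kind can lie outside its margin, often at about 15 kcal/mol.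

The 70 steps counted for this class have their median correction at +16.3 kcal/mol, and four in five of the corrections lie between +15.0 kcal/mol and +16.9 kcal/mol; the step told here stands inside that range.

With the class known, add 16.3 kcal/mol to a further step's electronic reaction energy to get the one in free energy, with a margin of 1.3 kcal/mol (how far that range reaches from its median: at least four in five of the counted steps stay within that margin); both margins are on the correction between the two kinds of energy, neither on the level's own error.

This step by the count of molecules: -18.6 kcal/mol, against -20.3 kcal/mol from the calculation, a gap of 1.7 kcal/mol, inside the count's margin of 2.1 kcal/mol.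

The class's rule on this step: -36.7 kcal/mol plus 16.3 kcal/mol gives -20.4 kcal/mol, which lies 0.1 kcal/mol from the computed -20.3 kcal/mol, inside the class's margin of 1.3 kcal/mol; the nearer estimate is the class's.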